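Let us put the step on the board: `C[Si](C)(C)C[C:5]1=[C:9](C)[CH2:8][N:4]=[N:1][CH2:7]1>>C[Si](C)(C)C[C:5]([C:9](C)=[CH2:8])=[CH2:7].[N:1]#[N:4]`. Two bonds have to break, C7-N1 and C8-N4, and the drawing marks no new connection between atoms. The remaining changes are changes of bond order. C7-C5 rises to a double bond. C9-C8 rises to a double bond. C5-C9 drops to a single bond. N4-N1 rises to a triple bond. The ring as drawn has six members, with the trimethylsilylmethyl group on C5 and a methyl group on C9, and both groups stay on those carbons in the open chain. As drawn, from left to right, this step is a retro-Diels-Alder loss of dinitrogen from a 3,6-dihydropyridazine to a diene.

So we have one saddle point between the ring and the two fragments. How high does it stand above the reactant? And once we have a figure, what exactly have we quoted? Which kind of energy is it, and how far does the figure move when we change the kind? Let us take the kinds one at a time, beginning with the bare electronic energy.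

What follows is electronic energy at ωB97M-V/def2-TZVP on geometries from B3LYP-D3(BJ)/def2-SVP in the gas phase wherever nothing else is named, with each barrier counted from the reactant at its lowest located minimum. On that footing, the calculation finds a 15.6 kcal/mol barrier in electronic energy above the reactant at its lowest located minimum at ωB97M-V/def2-TZVP//B3LYP-D3(BJ)/def2-SVP in the gas phase.

Now we add the zero-point energy of the vibrations. The step then has a 13.7 kcal/mol barrier in electronic energy with zero-point energy above the reactant at its lowest located minimum at ωB97M-V/def2-TZVP//B3LYP-D3(BJ)/def2-SVP in the gas phase.

Enthalpy is the next column on our board. The enthalpy of activation is the enthalpy difference between the saddle point and the reactant: the energy gap with its zero-point energy, plus the thermal energy held in vibration, rotation and translation, plus the pressure-volume term. For our ring, the computed value is a 14.0 kcal/mol barrier in enthalpy above the reactant at its lowest located minimum at ωB97M-V/def2-TZVP//B3LYP-D3(BJ)/def2-SVP in the gas phase.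

Free energy comes next, and here we write down a 13.6 kcal/mol barrier in free energy (harmonic, 1 atm) above the reactant at its lowest located minimum at ωB97M-V/def2-TZVP//B3LYP-D3(BJ)/def2-SVP in the gas phase.

What happens when the low modes get their own treatment? We write down a 13.6 kcal/mol barrier in free energy (low modes after Grimme, 1 atm) above the reactant at its lowest located minimum at ωB97M-V/def2-TZVP//B3LYP-D3(BJ)/def2-SVP in the gas phase.

And what does the choice of standard state do? With that last change made, our column ends on a 13.6 kcal/mol barrier in free energy (low modes after Grimme, 1 M) above the reactant at its lowest located minimum at ωB97M-V/def2-TZVP//B3LYP-D3(BJ)/def2-SVP in the gas phase. Going from electronic energy to free energy (low modes after Grimme, 1 M) at B3LYP-D3(BJ)/def2-SVP in the gas phase lowers the barrier, counted from the reactant at its lowest located minimum, by 2.0 kcal/mol.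

Where does the step lead? The path ends at the diene `C=C(C)C(=C)C[Si](C)(C)C` and dinitrogen, `N#N`. We note a reaction energy of -34.0 kcal/mol in electronic energy between the minima at the two ends of the path at ωB97M-V/def2-TZVP//B3LYP-D3(BJ)/def2-SVP in the gas phase. We also note a reaction energy of -28.6 kcal/mol in electronic energy between the minima at the two ends of the path at B3LYP-D3(BJ)/def2-SVP in the gas phase.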